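Here is what the forecaster saw: `c1c(-c2sccn2)ccc([C@@H]2[C@H](C(=O)OC)C[N:8](CC2)C)c1.[CH2:5](C(=O)NC)[Cl:1]>>CNC(=O)[CH2:5][N@+:8]1(C)CC[C@H](c2ccc(-c3nccs3)cc2)[C@H](C(=O)OC)C1.[Cl-:1]`. The forecaster reasoned that the lone pair of N8 would attack C5 from the back side and push out chloride in one event.

What happens here is an SN2 attack on an alkyl halide by a tertiary amine.

What should this step cost? The forecaster reasoned that two neutral partners would separate charge as they became a cation and an anion. It argued that only the partners themselves could stabilise that charge, which should make the step costly.

What might bring the cost down? The forecaster expected the amide carbonyl next to C5 to ease the attack. It thought the amide hydrogen could lean towards the departing chloride. It also expected the growing ammonium centre to attract the chloride.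

What might push the cost up? The forecaster judged that the methyl group and the two ring carbons on N8 would hamper the approach. The ester group on a ring carbon β to N8 should add a moderate cost and slightly weaken N8 as a nucleophile. Tightening at the transition state should add a small amount more. The forecaster concluded with one figure for the barrier.

What should the transition state look like? The forecaster expected it to be late, with C5-Cl1 much stretched. It expected N8-C5 to be clearly longer there than in the product. The forecaster concluded with one length for each bond.

The energies and geometries come from OrbMol v2, a neural network potential.

Gas-phase free energy (298 K, 1 atm, Grimme's treatment of low modes) is meant, measured from the two partners' complex, unless noted.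

How high is the barrier? The calculation finds a barrier that comes to 31.0 kcal/mol. The blind guess of 21.0 kcal/mol for the barrier proved 10.0 kcal/mol too low. The path was followed from a single initial conformer.

How are the three reacting atoms arranged at the transition state? The computed structure has N8-C5-Cl1 at 170° in the transition state.

The charges and the Wiberg bond orders come from GFN2-xTB. On that measure the saddle point carries N8-C5 with a bond order of 0.37 at the saddle point beside C5-Cl1 with a bond order of 0.49.

What of the two partners? The substrate has given up charge at the saddle point, and the chloroacetamide has taken up charge at the transition state.

Now the bond that forms. Computed, the structures show N8-C5 of length 1.51 Å at the product end beside N8-C5 measuring 2.01 Å at the transition state. The forecast of 2.00 Å for N8-C5 turned out 0.01 Å too short.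

The bond that breaks comes next. Here the calculation sets a C5-Cl1 distance of 1.79 Å at the reactant end of the path beside C5-Cl1 of length 2.33 Å at the transition state. The guess of 2.38 Å for C5-Cl1 ended up 0.05 Å too long. The potential approximates ωB97M-V with def2-TZVPD.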